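`Brc1ccc([S@:2]([S:5][CH3:4])=[O:9])cc1>>[CH2:4]=[S:5].Brc1ccc([S:2][OH:9])cc1`

`Fc1c(F)c(F)c([S@:2]([S:5][CH3:4])=[O:9])c(F)c1F>>[CH2:4]=[S:5].Fc1c(F)c(F)c([S:2][OH:9])c(F)c1F`

Read from left to right, both reactions drawn here are of one class: each is a syn elimination of a thiosulfinate over five centres, giving a thiocarbonyl compound and a sulfenic acid.

What stays the same in both reactions is the reacting core: a methyl group, with C4 as its carbon, sits on S5, S5 is singly bonded to S2, and S2 carries O9 through a drawn double bond. The 4-bromophenyl member and the pentafluorophenyl member each start from such a thiosulfinate, with the methyl group at one end of the sulfur-sulfur bond and an aryl ring at the other.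

The bond changes are told once, as they are the same in both. H4 is one of the three hydrogens on C4. H4-C4 breaks and H4-O9 forms. S5-S2 breaks in the same step, and C4-S5 rises to a double bond.

The one group that is changed is the aryl ring on S2. In the 4-bromophenyl member, bromine stands on the ring carbon opposite the one bonded to S2, and the other four ring positions carry hydrogen. In the pentafluorophenyl member, all five of those positions carry fluorine. The ring is therefore attached directly to S2, an atom at which a bond breaks, and the halogens lie further off. No ring atom is part of a bond that forms or breaks.

One product is the same in both: the thiocarbonyl compound built on C4 and S5, with the two hydrogens left on C4. The other is the sulfenic acid, where S2 keeps its aryl ring and is singly bonded to O9, and O9 carries the former H4.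

All barriers here are electronic energies from one level, B3LYP-D3(BJ)/def2-SVP; two barriers that lie 1.0 kcal/mol or less apart count as too close to call; the energies in both media rest on the geometries optimised in the gas phase; the two barriers have the same kind of zero: the reactant at its lowest located minimum.

In the gas phase the barrier is 18.3 kcal/mol for the 4-bromophenyl member and 16.0 kcal/mol for the pentafluorophenyl member, a gap of 2.3 kcal/mol with the pentafluorophenyl member as the lower.

The 4-bromophenyl member's barrier stands at 18.7 kcal/mol and the pentafluorophenyl member's at 16.6 kcal/mol in a conductor-like polarizable continuum model of toluene; the gap is 2.1 kcal/mol, and the lower barrier is the pentafluorophenyl member's.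

From the gas phase to the conductor-like model of toluene the 4-bromophenyl member's barrier moves by +0.4 kcal/mol and the pentafluorophenyl member's by +0.6 kcal/mol; the gap, the pentafluorophenyl member's barrier less the 4-bromophenyl member's, goes from -2.3 kcal/mol to -2.1 kcal/mol: a move of 0.2 kcal/mol.

With 79 pairs of 61 reactions of this class counted, a single barrier moves by a median of 0.5 kcal/mol, the gap of a pair by a median of 0.2 kcal/mol, signs left aside; eight of ten gaps stay within 0.4 kcal/mol; counted over the 40 pairs whose gap is called in the gas phase: the same order in the conductor-like model of toluene in 36, the other order in none, too close to call in 4; this pair is one of those counted.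

When a further pair of the class is taken up, the gap in the gas phase stands for the gap in the conductor-like model of toluene, give or take 0.4 kcal/mol in eight cases of ten; against a gap's 0.2 kcal/mol, a barrier's own median move is 0.5 kcal/mol: twice as much or more; how true the continuum model is lies outside these numbers.

Worked on this pair: a move of 0.2 kcal/mol, within the allowance of 0.4 kcal/mol; and the order stands: the lower barrier is the pentafluorophenyl member's in the gas phase and in the conductor-like model of toluene.

How often such an estimate holds was counted on some computed cases of the class; for further cases it may hold less often.

Oxidised sulfur needs a larger basis than def2-SVP. B3LYP-D3(BJ)/def2-SVP puts the gas-phase barriers too low: on the same geometries ωB97M-V/def2-TZVP gives 29.9 kcal/mol for the 4-bromophenyl member and 26.4 kcal/mol for the pentafluorophenyl member.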